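`Fc1c(F)c(F)c([C:1]#[N+:2][S-:5])c(F)c1F.C[C:7]#[C:9]CO>>C[c:7]1[s:5][n:2][c:1](-c2c(F)c(F)c(F)c(F)c2F)[c:9]1CO`

`Fc1ccccc1[C:1]#[N+:2][S-:5].C[C:7]#[C:9]CO>>C[c:7]1[s:5][n:2][c:1](-c2ccccc2F)[c:9]1CO`

Read from left to right, both reactions drawn here are of one class: each is a 1,3-dipolar cycloaddition of a nitrile sulfide to an alkyne.

The single change between the two structures is the aryl group on C1: the pentafluorophenyl member carries a benzene ring with fluorine on all five free positions, and the 2-fluorophenyl member carries a benzene ring with one fluorine, on the ring carbon next to the one bonded to C1, and hydrogen on the other four free positions. In each member the nitrile sulfide is the chain of C1, N2 and S5, with a triple bond C1-N2, a positive formal charge on N2 and a negative formal charge on S5. The partner is the same alkyne in both reactions: a triple bond C9-C7 with a methyl group on C7 and a hydroxymethyl group on C9. In both reactions two bonds form, C1-C9 and S5-C7, and no bond is drawn as breaking. The changed group stands directly on C1, one of the atoms that gains a bond. Each product is a neutral five-membered isothiazole ring. Around that ring run S5, N2, C1, C9 and C7, in this order, with the aryl group on C1, the hydroxymethyl group on C9 and the methyl group on C7. The drawn triple bonds C1-N2 and C9-C7 stand as ring bonds in the products.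

Either member's barrier starts from the separated molecules; no structure is optimised anew for the other kind of energy: geometries and harmonic frequencies are those of B3LYP-D3(BJ)/def2-SVP; every barrier below is computed at B3LYP-D3(BJ)/def2-SVP in the gas phase; two barriers that lie 1.0 kcal/mol or less apart count as too close to call; 298.15 K and 1 atm, ideal gas, are the conditions of the free energies; two freely moving molecules have become one body at the saddle point, which trades translation and rotation for vibration, and the free energy counts this trade where the electronic energy does not.

The pentafluorophenyl member comes to a barrier of 5.0 kcal/mol in electronic energy, the 2-fluorophenyl member to one of 8.2 kcal/mol; between the two lies a gap of 3.2 kcal/mol, the pentafluorophenyl member being the lower.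

In free energy the calculation gives 19.4 kcal/mol for the pentafluorophenyl member and 22.9 kcal/mol for the 2-fluorophenyl member: the pentafluorophenyl member has the lower one, by 3.5 kcal/mol.

The barriers move by +14.4 kcal/mol for the pentafluorophenyl member and by +14.7 kcal/mol for the 2-fluorophenyl member between electronic energy and free energy; taken as the 2-fluorophenyl member's barrier less the pentafluorophenyl member's, the gap is +3.2 kcal/mol in electronic energy and +3.5 kcal/mol in free energy, a move of 0.3 kcal/mol.

For the 312 pairs counted in this class, which 247 reactions make up, a gap moves by 0.4 kcal/mol in the median where a barrier moves by 11.5 kcal/mol (sizes alone), and by 1.0 kcal/mol or less in eight pairs of ten; where the gap is called in electronic energy, in 99 pairs, the order holds in free energy in 73, turns in none and is too close to call in 26; this pair is one of those counted.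

Turning to a further pair of the class, what the gap is in electronic energy serves as the estimate in free energy, and 1.0 kcal/mol is what eight of ten keep within; the barriers themselves move at least twice as far: 11.5 kcal/mol in the median against 0.4 kcal/mol; these numbers are on the change of the kind of energy alone, not on how true the harmonic treatment is.

Worked on this pair: a move of 0.3 kcal/mol, within the 1.0 kcal/mol that eight of ten keep; and the order stands: the lower barrier is the pentafluorophenyl member's in electronic energy and in free energy.

How often such an estimate holds was counted on some computed cases of the class; for further cases it may hold less often.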